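Which bonds have to be made and which broken in `C[C:9]#[N+:6][O-:4].FC(F)(F)/[N:2]=[CH:7]/c1ccccc1>>C[C:9]1=[N:6][O:4][C@H:7](c2ccccc2)[N:2]1C(F)(F)F`?

As drawn, from left to right, this step is a 1,3-dipolar cycloaddition of a nitrile oxide to an imine.

C9-N2 and O4-C7 have to be made. Between no pair of atoms is a bond lost outright; what goes is multiple bonding, as C9-N6 drops to a double bond and N2-C7 drops to a single bond. On the left stand two molecules. The nitrile oxide is acetonitrile oxide: C9 carries a methyl group and is triple-bonded to N6, N6 bears the formal positive charge and is singly bonded to O4, and O4 bears the formal negative charge. The imine carries a trifluoromethyl group on N2, and N2 is double-bonded to C7, which bears one hydrogen and a phenyl ring. On the right stands one neutral molecule, built on a five-membered ring of C9, N6, O4, C7 and N2, with one oxygen and two nitrogens among its members. C9 now holds its methyl group, the double bond to N6 and the single bond to N2. N2 has three single bonds, to C9, to C7 and to the carbon of the trifluoromethyl group. O4 has two single bonds, to N6 and to C7, and the formal charges of N6 and O4 are gone. C7 holds O4, N2, its hydrogen and the phenyl ring, four different partners, and the product is drawn with one configuration at this new stereocentre.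

Reaction energies are differences between the separate, relaxed molecules of the two sides; electronic energies in the gas phase are used throughout; one set of geometries, optimised at B3LYP-D3(BJ)/def2-SVP, serves both levels. The reaction energy of this step is -34.0 kcal/mol at B3LYP-D3(BJ)/def2-SVP, -40.1 kcal/mol at ωB97M-V/def2-TZVP; that is a shift of -6.1 kcal/mol. Among the 74 steps counted for this class, the same change of level shifts the reaction energy by -4.7 kcal/mol in the median, by -6.1 kcal/mol to -3.9 kcal/mol in eight of ten; this step is among those counted and lies at the lower end of that span. As to a further step of the class, take 4.7 kcal/mol off the value at B3LYP-D3(BJ)/def2-SVP, and the result estimates that step's reaction energy at ωB97M-V/def2-TZVP, with a margin of 1.4 kcal/mol (how far that span reaches from its median); the margin is on the shift between the two levels alone, not on how accurate either level is. Worked on this step, -34.0 kcal/mol less 4.7 kcal/mol makes -38.7 kcal/mol, where ωB97M-V/def2-TZVP gives -40.1 kcal/mol; the two values lie 1.4 kcal/mol apart, inside the margin.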